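`C[C:4](=O)[O:3]/[CH:2]=[C:8](/CC#N)[C:6](C)=[O:7]>>C[C:4](=O)[O:7]/[C:6](C)=[C:8](/CC#N)[CH:2]=[O:3]`

`CC(=O)O/[C:8](=[CH:2]/[O:3][C:4](C)=O)[C:6](C)=[O:7]>>CC(=O)O/[C:8]([CH:2]=[O:3])=[C:6](\C)[O:7][C:4](C)=O`

Read from left to right, both reactions drawn here are of one class: each is a 1,5-shift of an acyl group between the two oxygens of an enol ester of a 1,3-dicarbonyl compound.

One group separates the two structures: C8 carries cyanomethyl in the cyanomethyl member and acetoxy in the acetoxy member. Each reactant is an enol acetate. An acetyl group, with C4 as its carbonyl carbon, sits on O3; O3 is bonded to C2, a carbon with one hydrogen that is double-bonded to C8; and C8 also bears C6, the carbonyl carbon of a methyl ketone whose oxygen is O7. In both reactions O7-C4 forms and O3-C4 breaks, handing the acetyl group from one oxygen to the other. Along the chain, C2-O3 rises to a double bond, O7-C6 drops to a single bond, C6-C8 rises to a double bond and C8-C2 drops to a single bond. The changed group sits on C8, the middle carbon of that chain, next to C2 and C6 and two bonds from each of O3 and O7. In the acetoxy member the group on C8 holds an acetyl of its own, and as drawn it stays where it is. Each product is an aldehyde at C2, with O3 as its oxygen, and an enol acetate at C6, with the acetyl group on O7.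

Two barriers that lie 1.0 kcal/mol or less apart count as too close to call; either member's barrier starts from the reactant at its lowest located minimum; all barriers here are electronic energies in the gas phase; the energies at both levels rest on the geometries optimised at B3LYP-D3(BJ)/def2-SVP.

At B3LYP/def2-SVP the barrier is 19.6 kcal/mol for the cyanomethyl member and 18.5 kcal/mol for the acetoxy member; between the two lies a gap of 1.1 kcal/mol, the acetoxy member being the lower.

The barriers at B3LYP-D3(BJ)/def2-SVP are 18.0 kcal/mol for the cyanomethyl member and 16.8 kcal/mol for the acetoxy member; the acetoxy member's is the lower by 1.2 kcal/mol.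

Between B3LYP/def2-SVP and B3LYP-D3(BJ)/def2-SVP the two barriers move by -1.6 kcal/mol (the cyanomethyl member) and -1.7 kcal/mol (the acetoxy member); taken as the acetoxy member's barrier less the cyanomethyl member's, the gap is -1.1 kcal/mol at B3LYP/def2-SVP and -1.2 kcal/mol at B3LYP-D3(BJ)/def2-SVP, a move of 0.1 kcal/mol.

Over 311 counted pairs, made of 235 reactions of this class, a barrier's move has a median size of 0.6 kcal/mol, a gap's move one of 0.2 kcal/mol, and eight of ten gaps move by no more than 1.0 kcal/mol; where the gap is called at B3LYP/def2-SVP, in 179 pairs, the order holds at B3LYP-D3(BJ)/def2-SVP in 159, turns in none and is too close to call in 20; this pair is among those counted.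

If a further pair of this class is in question, take the gap at B3LYP/def2-SVP as the estimate of the gap at B3LYP-D3(BJ)/def2-SVP, usually to within 1.0 kcal/mol; against a gap's 0.2 kcal/mol, a barrier's own median move is 0.6 kcal/mol: twice as much or more; the 1.0 kcal/mol comes from the spread of the gaps' moves and says nothing of the error of either level.

This pair's gap moves by 0.1 kcal/mol, within the allowance of 1.0 kcal/mol; and the order stands: the lower barrier is the acetoxy member's at B3LYP/def2-SVP and at B3LYP-D3(BJ)/def2-SVP.

How often such an estimate holds was counted on some computed cases of the class; for further cases it may hold less often.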